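The forecaster saw the two drawn structures, the list of bonds that change, the level of theory and the medium; it saw no length, no bond order and no energy. The reactant is `[H]/N=C\[N:1]([C:4](=C)O)[C-:5]=[NH2+:3]` and the product is `[H]/N=C\[N:1]=[C:5](\[C:4](=C)O)[NH2:3]`. As drawn, N1 in the reactant carries three carbon substituents: an imine carbon, the carbon C4, which bears a hydroxyl group and a terminal methylene group, and the carbon C5, which has a formal negative charge and is drawn with a double bond to the positively charged N3. In the product C4 is bonded to C5, N1 is doubly bonded to C5, N3 is a neutral amino group, and no formal charges are left. Between the two pictures C4-N1 breaks and C5-C4 forms. The three atoms N1, C4 and C5 make up a ring of three at the transition state.

The forecaster reasoned that C5 would behave like a carbene carbon stabilised by both neighbouring nitrogen atoms. It reasoned that the lone pair on C5 would attack C4 while N1 would begin to release it. The forecaster pictured C4 bridging N1 and C5 in a three-centre arrangement. It thought that the unsaturated C4, with its adjacent double bond and oxygen lone pair, could bear partial bonding to both partners at once. The forecaster expected the loss of the formal charges to place the product well below the reactant, and it thought that this should pull the transition state toward the reactant. It argued that the bridging would nevertheless keep both distances in an intermediate range, so its guess for the position was central. For the lengths it expected the breaking bond to be moderately stretched and the forming bond to be the longer of the two. On the barrier, the forecaster thought that the stabilisation of the reactant by its two nitrogen atoms should make the step costly but feasible.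

The geometry comes next. At the saddle point the calculation gives lengths of 1.70 Å for C4-N1 and 1.68 Å for C5-C4 at the transition state. A word on terms: by bond order is meant the Wiberg bond order in the IAO basis, by charge the IAO charge, at B3LYP-D3(BJ)/def2-SVP on the data set's geometries. The two bonds of the bridge show a C4-N1 bond order of 0.56 at the transition state and a C5-C4 bond order of 0.63. On how far each has changed: C4-N1 has made 44% of its change in bond order, and C5-C4 has made 65% of its change in bond order. At the transition state, C5-C4 is further along than C4-N1. For the pair, on average the two forming and breaking bonds stand at 55% of their change in bond order at the transition state. The two carbon-nitrogen bonds at C5 show a C5-N3 bond order of 1.37 and a C5-N1 bond order of 1.37. The charges on the three ring atoms are a charge of 0.09 e on C5, a charge of 0.31 e on C4 and a charge of -0.24 e on N1.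

The remaining question is how high the saddle point stands. On the convention: barriers are counted from the reactant as the data set optimised it on its own; unless something else is named they are given in electronic energy, in the gas phase, at B3LYP-D3/TZVP. The RGD1 data set reports no path followed from this saddle point at a DFT level; it assigned the saddle point to this reaction with a trained classifier; the energies, at B3LYP-D3/TZVP, are the set's own, and the bond orders and charges are ours, at B3LYP-D3(BJ)/def2-SVP on the set's geometries. The data set lists this step in the opposite direction: the side told here as the reactant is the one that it lists as the product, and the barrier told here is counted from the data set's own energies of the saddle point and of that side. For the shift of C4 the calculation gives a barrier in electronic energy at B3LYP-D3/TZVP in the gas phase (above the reactant as the data set optimised it on its own) that comes to 56.3 kcal/mol. Between the two sides it gives a reaction energy of -31.1 kcal/mol in electronic energy at B3LYP-D3/TZVP in the gas phase (between the molecules of the two sides, each as the data set optimised it on its own). For the back reaction it gives a reverse barrier in electronic energy at B3LYP-D3/TZVP in the gas phase (above the product as the data set optimised it on its own) that comes to 87.4 kcal/mol.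

The verdicts can now be taken item by item. On the position of the transition state: the blind forecast that the transition state would be central holds: this is a central transition state. On the breaking bond: the blind forecast of 1.85 Å for C4-N1 at the transition state came out 0.15 Å too long, which counts as a hit. On the forming bond: the forecast of 1.95 Å for C5-C4 came out 0.27 Å too long. On the barrier: the blind forecast of 26.0 kcal/mol for the barrier in electronic energy at B3LYP-D3/TZVP in the gas phase (above the reactant as the data set optimised it on its own) came out 30.3 kcal/mol too low.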